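Start with the groups beside each axis, before any energy comes up. Take `[n:2]1c2c(cccc2)c(=O)[n:1]([c:5]1-[c:4]1[cH:6]ccc[c:7]1[CH3:3])OC(=O)c1cccc(F)c1`, case A, where C4-C5 links a benzene ring to a ring holding N1 and N2, and that ring is itself fused to a second benzene ring. Next to the axis of case A, C7 bears a methyl group, C6 bears a hydrogen, N1 bears an oxygen and N2 is bare. The oxygen on N1 carries a benzoyl group with fluorine on its ring. Behind both geometries and energies stands OrbMol v2 (a neural network potential). Now `[CH3:13][n:15]1[c:10](-[c:14]2[cH:8]ccc[c:12]2[O:11]CC)[n:9]c(c(C(OCC)=O)c1)=O`, case B, where C10-C14 links a benzene ring to a ring with nitrogens at N9 and N15, and that ring also carries an oxo group and an ethyl ester. Next to the axis of case B, N15 bears a methyl group, N9 is bare, C12 bears an ether oxygen and C8 bears a hydrogen. An ethyl group sits on O11. Last comes `O=S(=O)(c1ccc(c(C#N)c1)O[c:24]1[c:22](-[c:21]2[c:18]([CH3:20])cn[s:19]2)[cH:17]ccc1)Nc1ncc(F)cc1`, case C, where C21-C22 links a benzene ring to an isothiazole ring. Next to the axis of case C, C18 bears a methyl group, S19 is bare, C24 bears an ether oxygen and C17 bears a hydrogen. The oxygen on C24 leads to another benzene ring with a nitrile and a sulfonamide, and the sulfonamide nitrogen holds a fluoropyridine. Each shows the passage of two linked aromatic rings through one plane. Each drawing carries the same four kinds of neighbour, yet how do the barriers rank?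

Now the passage itself, taken in drawing order. Going through the plane brings C7 of case A past N2 and C6 past N1. At the top the twist of one ring against the other of case A comes to 5°; it is about 70° at the outset and about 60° at the finish. On the edge where C7 of case A faces N2, the closest contact at the top is H3···N2 at 2.45 Å. The potential approximates ωB97M-V/def2-TZVPD. Keep an eye on the ethoxy arm in the second drawing. Going through the plane brings N15 of case B past C8 and N9 past C12. The angle between the two ring planes of case B reads 10° at the top, against about 65° at the outset and about 70° at the finish. C12-O11 of case B turns as well on the way. At the top, where N15 of case B meets C8, H13···H8 is down to 1.95 Å. One saddle point was located per molecule, and more may exist. The isothiazole comes last, with its sulfur on one edge of the passage. In the flat form of case C C18 lines up with C17, and S19 with C24. At the top the twist about C21-C22 of case C comes to 1°; it is about 55° at the outset and about 55° at the finish. Where C18 of case C passes C17, the nearest approach is H20···H17 at 2.09 Å.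

The scale is gas-phase electronic energy, from the starting form. The computation finds a saddle point 10.9 kcal/mol above the start for case A and a barrier of 16.9 kcal/mol for case B. The third entry is a barrier of 2.7 kcal/mol for case C. A single starting conformer stands behind each barrier. End minus start of case A is 0.0 kcal/mol, too little to call one the lower, and end minus start of case B is 0.8 kcal/mol, too little to call one the lower. Ranked by rising barrier: case C, case A, case B. The end of case C lies 1.0 kcal/mol above the start. Keep the benzoyl, ester and sulfonamide arms in mind when reading that order. The molecules differ in more than the groups next to the axis.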